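`COC(=O)[N:9]=[N+:3]=[N-:6].C[C:7]#[C:4]Br`

At the reactant end of the path stand two molecules, and their reacting atoms carry labels. The azide chain runs from N9 through N3 to N6: N9 is double-bonded to N3, N3 is double-bonded to N6, and N9 also holds a methoxycarbonyl group. The alkyne has a triple bond between C7 and C4, with a methyl group on C7 and a bromine atom on C4. The step as drawn is `COC(=O)[N:9]=[N+:3]=[N-:6].C[C:7]#[C:4]Br>>COC(=O)[n:9]1[n:3][n:6][c:4](Br)[c:7]1C`. As drawn, from left to right, this step is a 1,3-dipolar cycloaddition of an azide to an alkyne.

Now compare the two sides of the arrow. On the right, N9 is bonded to C7 and N6 to C4, so two bonds form: N9-C7 and N6-C4. Each new bond joins an end of the azide chain to an end of the triple bond. The drawn product holds a five-membered ring. The methoxycarbonyl group stays on N9, the methyl group on C7 and the bromine atom on C4. Along the path the bonds change in one stage.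

Following that path takes two conventions. Unless something else is named, barriers are counted from the complex of the two partners and given in electronic energy, in the gas phase, at B3LYP-D3(BJ)/def2-SVP. For the bonds, bond orders are Wiberg bond orders in the IAO basis. Where on the path does the transition state lie? 29% of the stretch of the path in which the bonds change lies before the transition state.

How long are N9-C7 and N6-C4 at this place on the path, and what is the energy there? 29% into the stretch of the path in which the bonds change, the electronic energy at B3LYP-D3(BJ)/def2-SVP in the gas phase stands at 23.4 kcal/mol above the complex of the two partners; N9-C7 is 2.26 Å long (bond order 0.23), N6-C4 is 2.18 Å long (0.29).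

How far have the bond changes come at the transition state as a whole? Judged by how far the bond changes have come at the transition state, 21% on average (under 40% early, over 60% late), the transition state is early; the per cent of the stretch says where it lies on the way, which is another measure.

How high is the barrier that the two partners have to cross? The calculation finds a 23.4 kcal/mol barrier above the complex of the two partners, in electronic energy at B3LYP-D3(BJ)/def2-SVP in the gas phase. Beside it stands a 27.2 kcal/mol barrier above the complex of the two partners, in electronic energy at ωB97M-V/def2-TZVP//B3LYP-D3(BJ)/def2-SVP in the gas phase.

Toward the close of the stretch, what lengths and bond orders do N9-C7 and N6-C4 reach? 99% into the stretch of the path in which the bonds change, the electronic energy at B3LYP-D3(BJ)/def2-SVP in the gas phase stands at 37.2 kcal/mol below the complex of the two partners; N9-C7 is 1.53 Å long (bond order 1.08), N6-C4 is 1.38 Å long (1.24). The point at 99% of that stretch is not the path's end: its energy stands 25.3 kcal/mol above the minimum at the product end of the path. The calculation gives a -62.5 kcal/mol reaction energy between the minima at the two ends of the path, in electronic energy at B3LYP-D3(BJ)/def2-SVP in the gas phase.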